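`Br[C:4]([CH:5]=[CH2:1])=[CH2:3].O=C1C=C(F)C(=O)[CH:7]=[CH:9]1`

Question: what do the two reactants of this step become, bond by bond, and what stands at the atoms that react? Bromine sits on C4, an inner carbon of the diene `Br[C:4]([CH:5]=[CH2:1])=[CH2:3]`, directly next to the methylene end C3; the other end, C1, is a methylene carbon bonded to C5, which bears one hydrogen. The dienophile `O=C1C=C(F)C(=O)[CH:7]=[CH:9]1` is a fluorinated quinone, a six-membered ring with two carbonyl groups; C7 and C9 each bear one hydrogen and each stand next to a carbonyl carbon, and the fluorine sits on the ring carbon beyond the carbonyl group at C7. The product `O=C1C=C(F)C(=O)[C@@H:7]2[CH2:1][CH:5]=[C:4](Br)[CH2:3][C@H:9]12` has two fused six-membered rings. As drawn, from left to right, this step is a Diels-Alder reaction. Two bonds form: C1-C7 and C3-C9. C1-C5 drops to a single bond. C4-C3 drops to a single bond. C7-C9 drops to a single bond. C5-C4 rises to a double bond. The new ring runs through C7, C1, C5, C4, C3 and C9, and it shares the atoms C7 and C9 with the ring of the quinone. C1 and C3 are ring methylene carbons on the product side, and C7 and C9 are drawn as stereocentres, each bearing one hydrogen. Electronic energies in the gas phase are used throughout; the geometries come from B3LYP-D3(BJ)/def2-SVP and stay the same at both levels; reaction energies are differences between the separate, relaxed molecules of the two sides. For this step the calculation gives a reaction energy of -44.9 kcal/mol at B3LYP-D3(BJ)/def2-SVP and of -36.6 kcal/mol at B3LYP-D3(BJ)/def2-TZVP; the shift is +8.3 kcal/mol. For this class (4,069 counted steps), the shift has its median at +7.6 kcal/mol; +5.0 kcal/mol to +8.9 kcal/mol holds eight of ten; this step is among those counted and lies inside that span. For a further step in this class, the estimate of the reaction energy at B3LYP-D3(BJ)/def2-TZVP is the value at B3LYP-D3(BJ)/def2-SVP plus 7.6 kcal/mol, usually to within 2.6 kcal/mol, that span's farthest reach from its median; what the margin covers is the shift's spread among the counted steps, not the error of either level. This step by the rule: -44.9 kcal/mol plus 7.6 kcal/mol comes to -37.3 kcal/mol, where B3LYP-D3(BJ)/def2-TZVP gives -36.6 kcal/mol, 0.7 kcal/mol away, inside the margin.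

How often such an estimate holds was counted on some computed cases of the class; for further cases it may hold less often.

On the same geometries the more reliable ωB97M-V/def2-TZVP gives this step a reaction energy of -46.1 kcal/mol.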